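`[H]/N=[C:6](\C)[O:8][CH:2](C)[OH:5]`

A ring of four reacting atoms, C2, O5, C6 and O8, stands at the saddle point of the step `[H]/N=[C:6](\C)[O:8][CH:2](C)[OH:5]>>C[CH:2]=[O:8].[H]/N=[C:6](\C)[OH:5]`. The steps classed with this one are steps that start from one molecule, taken from two public data sets and computed anew; they share one pattern of bonds with it: a carbon-oxygen bond forms, two carbon-oxygen bonds break and a carbon-oxygen single bond becomes a double bond. The sorting looks at the changing bonds and at which of them share an atom, at nothing beyond in the molecule; the members hold up to 10 non-hydrogen atoms. The reactant is an open chain with O8 as the bridge between two carbon atoms. At one end of that bridge stands C6, a carbon with a double bond to a nitrogen atom that bears hydrogen, and with a methyl group as its third substituent. At the other end stands C2, a saturated carbon with four single bonds: to O8, to a methyl group, to one hydrogen atom and to the hydroxyl oxygen O5. C2 holds two oxygen atoms in the reactant, C6 one. The hydroxyl oxygen O5 changes its carbon partner: C2-O5 breaks and C6-O5 forms. C6-O8 breaks, which cuts the chain at the bridge, and C2-O8 rises to a double bond. Two molecules result. One is acetaldehyde, in which O8 is now a carbonyl oxygen on C2. The other is acetimidic acid, in which C6 now bears the hydroxyl group of O5 in place of O8. In this class one molecule passes through the saddle point; level, geometries and harmonic frequencies: B3LYP-D3(BJ)/def2-SVP, gas phase; both barriers count from the minimum at the reactant end of the path. Zero-point energy is what a molecule's vibrations keep at absolute zero; a barrier takes in its change from starting point to saddle point. This step's barrier: 69.5 kcal/mol in electronic energy, 66.3 kcal/mol with zero-point energy; the correction is -3.2 kcal/mol. Four in five of 110 counted steps of the class show a correction from -3.4 kcal/mol to -1.6 kcal/mol, median -2.7 kcal/mol; this step's correction lies inside that range. An estimate for a further step of the class: its electronic barrier with 2.7 kcal/mol taken off, give or take 1.1 kcal/mol; at least four counted steps in five bear that out. The rule's answer for this step is 66.8 kcal/mol, the calculated barrier 66.3 kcal/mol; they part by 0.5 kcal/mol: inside the margin.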